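`CC[C@:9](CC(=O)C(F)(F)F)([CH2:1]C)[S@@:5](C)=[O:6]`

Two neighbouring carbons carry the change in this case. C9 has no hydrogen of its own: it bears an ethyl group, a methylene group that leads on to a carbonyl carrying the trifluoromethyl group, the sulfur S5 and the carbon C1. C1 is a methylene group with a methyl group on it, and one of its hydrogens is H1. S5 carries a methyl group and the oxygen O6.

The whole change, as drawn, is `CC[C@:9](CC(=O)C(F)(F)F)([CH2:1]C)[S@@:5](C)=[O:6]>>CC/[C:9](CC(=O)C(F)(F)F)=[CH:1]/C.C[S:5][OH:6]`.

As drawn, from left to right, this step is a sulfoxide syn elimination.

Reading the drawing, the H1-O6 bond forms, the H1-C1 bond breaks, the C9-S5 bond breaks, S5-O6 drops to a single bond, and C1-C9 rises to a double bond. Sulfur departs with its methyl group and oxygen as `CSO`, and the carbon framework remains as `C/C=C(/CC)CC(=O)C(F)(F)F`.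

What, then, does "the barrier" of this one saddle point mean? From which starting point is it counted, and what becomes of the number when the level of theory is changed on unchanged geometries?

A convention comes first: unless something else is named, an energy here is an electronic energy at ωB97M-V/def2-TZVP on geometries from B3LYP-D3(BJ)/def2-SVP in the gas phase and a barrier is counted from the reactant at its lowest located minimum. The calculation assigns the step a barrier that comes to 34.4 kcal/mol above the reactant at its lowest located minimum, in electronic energy at ωB97M-V/def2-TZVP//B3LYP-D3(BJ)/def2-SVP in the gas phase.

The path itself begins at a minimum of its own, and the same saddle point then carries a barrier that comes to 30.4 kcal/mol above the minimum at the reactant end of the path, in electronic energy at ωB97M-V/def2-TZVP//B3LYP-D3(BJ)/def2-SVP in the gas phase.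

The next question concerns the method, with the structures left untouched. With the saddle point and the minima on both sides kept as optimised at B3LYP-D3(BJ)/def2-SVP, the barrier in electronic energy above the reactant at its lowest located minimum in the gas phase comes to 22.9 kcal/mol at B3LYP-D3(BJ)/def2-SVP, 32.8 kcal/mol at M06-2X/def2-TZVP, 29.9 kcal/mol at PBE0-D3(BJ)/def2-TZVP and 34.4 kcal/mol at ωB97M-V/def2-TZVP.

Each of these can also be set against the energy from the method that produced the geometries. In electronic energy in the gas phase, the change from B3LYP-D3(BJ)/def2-SVP to M06-2X/def2-TZVP//B3LYP-D3(BJ)/def2-SVP raises the barrier, counted from the reactant at its lowest located minimum, by 9.9 kcal/mol. Likewise, in electronic energy in the gas phase, the change from B3LYP-D3(BJ)/def2-SVP to PBE0-D3(BJ)/def2-TZVP//B3LYP-D3(BJ)/def2-SVP raises the barrier, counted from the reactant at its lowest located minimum, by 7.0 kcal/mol.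

Four continuum calculations remain, two for each of two solvents. Going from the gas phase to a conductor-like polarizable continuum model of acetonitrile at B3LYP-D3(BJ)/def2-SVP, in electronic energy, raises the barrier, counted from the reactant at its lowest located minimum, by 4.1 kcal/mol. With the second model of that solvent, going from the gas phase to the SMD (solvation model based on density) continuum model of acetonitrile at B3LYP-D3(BJ)/def2-SVP, in electronic energy, raises the barrier, counted from the reactant at its lowest located minimum, by 3.6 kcal/mol. Turning to the other solvent, going from the gas phase to a conductor-like polarizable continuum model of toluene at B3LYP-D3(BJ)/def2-SVP, in electronic energy, raises the barrier, counted from the reactant at its lowest located minimum, by 2.1 kcal/mol. Its second model completes the series: going from the gas phase to the SMD (solvation model based on density) continuum model of toluene at B3LYP-D3(BJ)/def2-SVP, in electronic energy, raises the barrier, counted from the reactant at its lowest located minimum, by 1.5 kcal/mol.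

Where does the step lead? The computed path ends with a reaction energy that comes to -7.6 kcal/mol between the minima at the two ends of the path, in electronic energy at B3LYP-D3(BJ)/def2-SVP in the gas phase. The same path also has a reaction energy that comes to 2.2 kcal/mol between the minima at the two ends of the path, in electronic energy at ωB97M-V/def2-TZVP//B3LYP-D3(BJ)/def2-SVP in the gas phase.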